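What does the step `Cl[C:6](=[CH2:4])[CH:1]=[O:9].C1C[CH:8]=[CH:7]O1>>Cl[C:6]1=[CH:1][O:9][C@H:8]2CCO[C@H:7]2[CH2:4]1` make and break, and what is it worth in energy? As drawn, from left to right, this step is a hetero-Diels-Alder reaction of a heterodiene with an alkene.

Two bonds have to be made: C4-C7 forms and O9-C8 forms. The drawing shows no pair of bonded atoms coming apart. What goes is the second bond of each double bond that takes part: C4-C6 drops to a single bond, C1-O9 drops to a single bond, and C7-C8 drops to a single bond. In the same step C6-C1 rises to a double bond.

The heterodiene is `[CH2:4]=[C:6](Cl)[CH:1]=[O:9]`, an aldehyde with the chain C4, C6, C1, O9, where C4 is a methylene end, C1 is the carbonyl carbon and a chlorine atom sits on C6. The alkene is `[CH:8]1=[CH:7]OCC1`, a dihydrofuran: a five-membered ring with one oxygen atom. Of its two alkene carbons, C7 carries that ring oxygen and C8 carries a ring methylene.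

The product `Cl[C:6]1=[CH:1][O:9][C@H:8]2CCO[C@H:7]2[CH2:4]1` is a single molecule of two fused rings. Its new six-membered ring runs through C4, C6, C1, O9, C8 and C7, and the five-membered ring shares the C7-C8 bond with it. O9, the carbonyl oxygen on the left, is an ether oxygen on the right. C7 and C8 are stereocentres in the product as drawn, each with one hydrogen.

The geometries, the harmonic frequencies and the energies all come from one level, B3LYP-D3(BJ)/def2-SVP in the gas phase; the class is one in which two molecules become one; for both reaction energies the reactant side's energy is taken off the product side's: a difference between the separate, relaxed molecules of the two sides; free energies are for ideal gases at 298.15 K, each species at 1 atm. The electronic reaction energy of this step, -31.8 kcal/mol, becomes -12.7 kcal/mol in free energy: the correction amounts to +19.1 kcal/mol. The entropy term alone comes to +15.2 kcal/mol: the product is one molecule where two moved and turned freely, and that motion is now vibration; zero-point energy and thermal enthalpy make up the other +3.9 kcal/mol of the correction. Whatever the class, over 22,021 computed steps in which two molecules become one, the largest with 28 non-hydrogen atoms, the median of the corrections is +18.1 kcal/mol and four in five fall between +16.1 kcal/mol and +19.7 kcal/mol; a step of an unknown class can go by this: add 18.1 kcal/mol to its electronic reaction energy, give or take 2.0 kcal/mol. That margin comes from the classes counted, most of them cycloadditions, and does not hold for every class: many steps that join two molecules add only about 15 kcal/mol. For the 174 steps counted in this class alone the correction has a median of +19.1 kcal/mol and spans +18.3 kcal/mol to +19.8 kcal/mol in four cases of five; the step told here stands inside that range. The finer rule puts the reaction energy in free energy of a further step of the class at its electronic reaction energy plus 19.1 kcal/mol, margin 0.8 kcal/mol, as far as that range reaches from the median; what the margin covers is the correction's spread, not the error of a reaction energy. Worked on this step, the rule by the count of molecules gives -13.7 kcal/mol; computed: -12.7 kcal/mol; 1.0 kcal/mol apart, inside the count's margin of 2.0 kcal/mol. The class's rule on this step: -31.8 kcal/mol plus 19.1 kcal/mol gives -12.7 kcal/mol, which is the computed value to the tenth; on this step the class's rule is the closer of the two.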